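In `CC(=O)OC[S@@:3]([CH2:1][C:5](C)=[CH2:6])=[N:7]C(C)=O>>CC(=O)OC[S:3][N:7](C(C)=O)[CH2:6][C:5](C)=[CH2:1]`, the bond to be made is C6-N7 and the bond to be broken is C1-S3. As drawn, from left to right, this step is a [2,3] rearrangement of an allyl sulfilimine to an N-allyl sulfenamide. The reactant is a sulfilimine in which S3 has three neighbours: the methylene carbon of an acetoxymethyl group, the methylene carbon C1 and N7, joined to S3 by a bond drawn double. The drawing assigns S3 a definite configuration. N7 carries an acetyl group as its other substituent. C1 is attached to C5, which bears a methyl group and is double-bonded to the terminal methylene carbon C6. The product is a sulfenamide in which S3 has two neighbours, the acetoxymethyl carbon and N7, and the sulfur-nitrogen bond is drawn single. N7 has three neighbours in the product: S3, the acetyl carbon and C6. C6 is now a methylene carbon between N7 and C5. C5-C1 rises to a double bond, and C6-C5 drops to a single bond. C1 is the terminal methylene carbon of the product, with its link to sulfur gone. By reaction energy is meant the difference between the reactant and the product, each at its lowest located minimum; the two levels differ in how the energy is computed, not in the structures: the geometries are those of B3LYP-D3(BJ)/def2-SVP; electronic energies in the gas phase are used throughout. The reaction energy of this step is -26.0 kcal/mol at M06-2X/def2-TZVP, -24.7 kcal/mol at ωB97M-V/def2-TZVP, a shift of +1.3 kcal/mol. Among the 70 steps counted for this class, the same change of level shifts the reaction energy by +1.2 kcal/mol in the median, by +0.4 kcal/mol to +1.8 kcal/mol in eight of ten; among those counted, this step lies inside that span. Given a further step of the class, the estimate of the reaction energy at ωB97M-V/def2-TZVP is the value at M06-2X/def2-TZVP plus 1.2 kcal/mol, give or take 0.8 kcal/mol, as far as that span reaches from the median; it is the shift's spread that the margin measures: how near either level comes to the true value is another matter; in this class the margin exceeds half of the median shift (0.8 kcal/mol against 1.2 kcal/mol): eight of ten counted steps shift the same way, by anything from +0.4 kcal/mol to +1.8 kcal/mol, so the rule gives the direction rather than the size. Worked on this step, -26.0 kcal/mol plus 1.2 kcal/mol makes -24.8 kcal/mol; the value computed at ωB97M-V/def2-TZVP is -24.7 kcal/mol; the two values lie 0.1 kcal/mol apart, inside the margin; without the median shift the two values lie 1.3 kcal/mol apart.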